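`COc1cccc(CC[S@@H+:2][SiH2-:4])c1`

Question: what does exchanging the 3-methoxyphenyl group for a pentafluorophenyl group do to the shift of H2 from S2 to Si4?

Answer: the two reactions as drawn are `COc1cccc(CC[S@@H+:2][SiH2-:4])c1>>COc1cccc(CC[S:2][SiH3:4])c1` and `Fc1c(F)c(F)c(CC[S@@H+:2][SiH2-:4])c(F)c1F>>Fc1c(F)c(F)c(CC[S:2][SiH3:4])c(F)c1F`. In each reactant, S2 carries a formal positive charge and bears H2, Si4 and a chain of two methylene groups; Si4 carries a formal negative charge and two hydrogens of its own. The aryl ring closes the far end of that chain. In one member the ring bears a single methoxy group, meta to the chain; in the other, all five free ring positions bear fluorine. Nothing else differs. Si4-H2 forms and S2-H2 breaks in the same step, and in the product S2 and Si4 stand uncharged. The exchanged group stands on no atom that gains or loses a bond and next to none: two methylene carbons lie between the ring and S2.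

Three things are open. Does a group at that distance reach the barrier at all? Which of the two bonds to H2 differs between the saddle points, if either does? Does the end of the step differ?

Start with the barrier. What follows is electronic energy at ωB97M-V/def2-TZVP on geometries from B3LYP-D3(BJ)/def2-SVP in the gas phase, with each barrier counted from the reactant at its lowest located minimum, wherever nothing else is named. For this pair, going from the 3-methoxyphenyl member to the pentafluorophenyl member lowers the barrier in electronic energy above the reactant at its lowest located minimum at ωB97M-V/def2-TZVP//B3LYP-D3(BJ)/def2-SVP in the gas phase by 1.9 kcal/mol, from 20.7 kcal/mol to 18.8 kcal/mol.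

Now the transition states. By bond order is meant the Wiberg bond order in the IAO basis, at B3LYP-D3(BJ)/def2-SVP. The ring hangs on the chain that ends at S2. The bond to ask about next is S2-H2. How long is it at each saddle point? S2-H2 at the transition state of the 3-methoxyphenyl member, 1.66 Å, is longer than that bond at the transition state of the pentafluorophenyl member, 1.60 Å. Next comes the other bond to H2, Si4-H2, on the atom one bond beyond S2. How do the two distances to H2 stand in each optimised structure? The 3-methoxyphenyl member has Si4-H2 at 1.64 Å and S2-H2 at 1.66 Å at the transition state of the 3-methoxyphenyl member, and the pentafluorophenyl member has Si4-H2 at 1.67 Å and S2-H2 at 1.60 Å at the transition state of the pentafluorophenyl member. Set side by side, the two members are about the same in the Si4-H2 distance, the mean share of their change in bond order that the two forming and breaking bonds have made and the synchronicity, all at the transition state. Within each member, how do the two bonds stand against each other? At the transition state of the 3-methoxyphenyl member, S2-H2 and Si4-H2 are about equally far along, and Si4-H2 and S2-H2 are about equally far along at the transition state of the pentafluorophenyl member.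

Now the end of the step, the neutral product with the former H2 on Si4. The reaction energy in electronic energy between the reactant and the product, each at its lowest located minimum at ωB97M-V/def2-TZVP//B3LYP-D3(BJ)/def2-SVP in the gas phase for the 3-methoxyphenyl member, -44.8 kcal/mol, is higher than that for the pentafluorophenyl member, -46.2 kcal/mol. Finally, for the barrier once more, the barrier in electronic energy above the reactant at its lowest located minimum at B3LYP-D3(BJ)/def2-SVP in the gas phase for the 3-methoxyphenyl member, 16.1 kcal/mol, and that for the pentafluorophenyl member, 15.3 kcal/mol, are about the same.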